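`[Pd+:4]<-1(<-[CH2:2]=[CH2:5]1)(<-[P:6](C)(C)C)(<-[P:1](C)(C)C)[c:3]1cc(Nc2c3cnc(cc3ncn2)OC)ccc1`

Around Pd4 sit the phosphorus atoms P1 and P6, the carbons C2 and C5 of an ethene unit, and C3, a carbon of an aryl ring. The step is drawn here: `[Pd+:4]<-1(<-[CH2:2]=[CH2:5]1)(<-[P:6](C)(C)C)(<-[P:1](C)(C)C)[c:3]1cc(Nc2c3cnc(cc3ncn2)OC)ccc1>>[Pd+:4]1<-2(<-[c:3]3([CH2:2][CH2:5]1)[cH]2c(ccc3)Nc1ncnc2c1cnc(c2)OC)(<-[P:6](C)(C)C)<-[P:1](C)(C)C`. What happens here is the shift of an aryl carbon from cationic palladium to a bound alkene. Arrows in the drawing mark ligand atoms that lend electrons to the metal, and neighbouring carbons with arrows are held side-on as one unit. Both energies and geometries come from the neural network potential OrbMol v2. At the start Pd4 holds two trimethylphosphine ligands. The aryl group is a benzene ring with an amino nitrogen at the position meta to C3. That nitrogen carries a hydrogen and links the benzene ring to a fused pyridopyrimidine, whose pyridine half bears a methoxy group. In the end drawing, a chain of C5 and C2 runs from Pd4 to C3, and Pd4, C5, C2 and C3 lie in one ring. In the drawing C3-C2 forms while Pd4-C2 breaks, Pd4-C3 loosens and C5-C2 drops from a double to a single bond. The system is a singly charged cation, treated without a counterion.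

The drawing leaves several matters open. Which group lies opposite which on the metal, and does a different arrangement enter the calculation? On Pd4, C3 lies opposite P1 at the start and C5 opposite P6 at the end, and no rearranged form was computed. How does the alkene lie before the aryl carbon moves? At the start the alkene already lies in the plane of the other ligands, and the cost of turning it from an upright form is not counted. Where does the aryl ring go once C3-C2 exists? The ring that moved stays on Pd4 at the end, side-on through C3 and its neighbour.

How far has the new carbon link advanced when the step reaches its top? C3-C2 stands at 2.05 Å at the top, against 2.62 Å at the outset and 1.52 Å at the finish. What happens to the contacts between the metal and the carbons involved? At the outset Pd4-C3 is 2.06 Å, at the top 2.16 Å. Pd4-C2 is 2.38 Å at the outset, 2.33 Å at the top and 2.71 Å at the finish. Pd4-C5 moves from 2.11 Å at the top to 2.05 Å at the finish. What becomes of the link inside the ethene unit? At the outset C5-C2 is 1.35 Å, at the top 1.42 Å, at the finish 1.52 Å. What do the phosphorus contacts do along the way? Pd4-P1 is 2.41 Å at the outset, 2.31 Å at the top and 2.24 Å at the finish. OrbMol v2 imitates ωB97M-V/def2-TZVPD; a small network taught at this level on like steps corrected the electronic energies. At the top Pd4-P6 comes to 2.35 Å; it is 2.30 Å at the outset and 2.39 Å at the finish. The scale is gas-phase electronic energy, from the starting minimum. The passage from the outset to the top requires an activation barrier of 6.4 kcal/mol. The barrier comes from a single initial conformer. The step ends 19.6 kcal/mol below its start. From the finish, the top stands at a return barrier of 26.0 kcal/mol. Only this step of the cycle was calculated.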